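What barrier, which lengths of the two forming bonds and what kind of transition state belong to the step `F/[CH:5]=[CH:7]/[CH:8]=[CH2:6].CC(C)C(=O)[CH:2]=[CH2:4]>>CC(C)C(=O)[C@H:2]1[C@H:5](F)[CH:7]=[CH:8][CH2:6][CH2:4]1`?

The forecaster reasoned that the carbonyl group on C2 would pull density out of the C4-C2 double bond. It reasoned that the fluorine on C5 would push only a little density into the four-carbon chain. The forecaster judged that the pairing would be favourable but not strongly polarised. The forecaster expected C4 to be the electron-poor end and to bond first. C6-C4 should then be distinctly shorter than C5-C2 at the transition state, and C5-C2 should stay noticeably long. The forecaster argued that C2 would carry the negative end of the polarisation and that the link to it would trail for that reason. The forecaster concluded that the barrier would lie above what a strongly activated pairing would give. It also expected both forming bonds to stay long against final single bonds and both partners to be only moderately distorted. The forecaster inferred that the transition state would sit at a central point of the path, clearly neither early nor late.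

The step drawn here, read from left to right, is a Diels-Alder reaction.

Partner A is `[CH2:6]=[CH:8]/[CH:7]=[CH:5]/F`, which bears C5, C6, C7 and C8, and partner B is `[CH2:4]=[CH:2]C(=O)C(C)C`, which bears C2 and C4. The drawing fixes the bookkeeping. C6-C4 and C5-C2 form, and a ring of six atoms closes in the product. C8-C7 rises to a double bond, while C6-C8, C7-C5 and C4-C2 each drop to a single bond. In the product, C5 bears the fluorine, C2 bears the carbonyl group with its isopropyl group, and C4 and C6 are methylene ends joined to each other.

The answer begins with the path itself: the path has a single stage. Its transition state is exo, with the carbonyl group s-cis to the C4-C2 double bond, and the reacting atoms form a ring of six atoms there.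

How long are the forming bonds at that point? The optimised structure has a C6-C4 distance of 2.07 Å at the transition state; the forecast of 2.15 Å for C6-C4 came out 0.08 Å too long, which counts as a hit. For the bond from C5, the saddle point shows a C5-C2 distance of 2.52 Å; the forecast of 2.45 Å for C5-C2 came out 0.07 Å too short, which counts as a hit. For scale, the product end holds a C6-C4 distance of 1.53 Å at the product end of the path and a C5-C2 distance of 1.53 Å.

The next thing to ask is what each bond has done by the saddle point. Charges are IAO charges and bond orders are Wiberg bond orders in the IAO basis, at B3LYP-D3(BJ)/def2-SVP. The two new bonds stand at C6-C4 with a bond order of 0.45 at the transition state and C5-C2 with a bond order of 0.22. Of the bonds in the old skeleton, the calculation has C8-C7 with a bond order of 1.35, C6-C8 with a bond order of 1.46 and C7-C5 with a bond order of 1.53. The bond between the two carbons of partner B comes in with C4-C2 with a bond order of 1.46. In terms of progress, C6-C4 has made 44% of its change in bond order, and C5-C2 has made 23% of its change in bond order. The two forming bonds have made 33% of their change in bond order on average. The two new bonds have a synchronicity of 0.69 at the transition state. As for their sequence, along the path C6-C4 changes before C5-C2.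

Turning to the look of the transition state, the blind forecast that the transition state would be central does not hold: the saddle point is early.

What remains is the height of the saddle point and what goes into it. Unless the sentence names something else, read every energy as electronic energy at ωB97M-V/def2-TZVP on geometries from B3LYP-D3(BJ)/def2-SVP in the gas phase and every barrier as measured from the separated molecules. The frontier orbitals come in here. Partner A has the HOMO of partner A at -6.5 eV at B3LYP-D3(BJ)/def2-SVP and the LUMO of partner A at -0.9 eV at B3LYP-D3(BJ)/def2-SVP. Partner B has the HOMO of partner B at -6.8 eV at B3LYP-D3(BJ)/def2-SVP and the LUMO of partner B at -1.7 eV at B3LYP-D3(BJ)/def2-SVP. The gap from the HOMO of partner B to the LUMO of partner A at B3LYP-D3(BJ)/def2-SVP, 5.9 eV, is larger than the gap from the HOMO of partner A to the LUMO of partner B at B3LYP-D3(BJ)/def2-SVP, 4.8 eV. Charge also crosses between the molecules on the way up: partner A has given up 0.11 e of charge at the transition state, and partner B has taken up 0.11 e of charge at the transition state.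

Bending each molecule into its saddle-point shape has a price, and the electronic distortion energy of partner B at B3LYP-D3(BJ)/def2-SVP in the gas phase, 8.9 kcal/mol, is smaller than that of partner A, 17.0 kcal/mol. Against that price stands an electronic interaction energy of -18.7 kcal/mol between the two distorted partners at the transition state at B3LYP-D3(BJ)/def2-SVP in the gas phase. The step as a whole comes with a -48.9 kcal/mol reaction energy between the separate, relaxed molecules of the two sides, in electronic energy at ωB97M-V/def2-TZVP//B3LYP-D3(BJ)/def2-SVP in the gas phase.

Two heights of the saddle point are left to state. The first is a barrier that comes to 7.3 kcal/mol above the separated molecules, in electronic energy at B3LYP-D3(BJ)/def2-SVP in the gas phase. The second is a barrier that comes to 14.9 kcal/mol above the separated molecules, in electronic energy at ωB97M-V/def2-TZVP//B3LYP-D3(BJ)/def2-SVP in the gas phase. The blind forecast of 18.5 kcal/mol for the barrier in electronic energy above the separated molecules at ωB97M-V/def2-TZVP//B3LYP-D3(BJ)/def2-SVP in the gas phase came out 3.6 kcal/mol too high.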